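The step is drawn here: `[RhH:3]<-1(<-[C-]#[O+])(<-[P](C)(c2ccccc2)C)(<-[CH2:2]=[CH:4]1[C@]1(C)[C@@H](CC2[C@H](O)C=C[C@H](C=2C1)O)C(=C)C)<-[C-]#[O+]>>[Rh:3]([C@H:4]([C@]1(CC2[C@@H](C=C[C@@H](O)C=2C[C@H]1C(=C)C)O)C)[CH3:2])(<-[C-]#[O+])(<-[P](C)(C)c1ccccc1)<-[C-]#[O+]` At the far end lies a six-membered ring holding a ring alkene, with a hydroxyl-bearing carbon on each side of it. Those carbons adjoin a double bond shared with a second six-membered ring. That second ring carries an isopropenyl group, and the ring carbon beside it is quaternary, with a methyl group and the alkene C4-C2 attached. C4 is the inner alkene carbon, C2 is the terminal methylene, and both are held side-on by Rh3, which also carries H3. At the start Rh3 carries dimethylphenylphosphine and two carbon monoxide ligands. At the start the alkene lies across the line from Rh3 to H3, so its turn is part of the climb. The step is a hydride shift from rhodium to the end carbon of a bound alkene. In the drawing C2-H3 forms while Rh3-H3 and Rh3-C2 break. A neural network potential named OrbMol v2 yielded both energies and geometries.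

The forecaster was given a note on the starting form, the drawing and the kind of step, and no number. It took the start for a saturated hydride with the alkene in an equatorial site and the hydride axial, and it reasoned that the alkene first had to turn into line with the metal-hydrogen bond, at a cost in back-donation. It judged that the carbonyl ligands left the metal electron-poor and the hydride ready to migrate, while the phosphine added little bulk. It saw the main penalty at C4, a secondary carbon attached to a quaternary ring carbon, where the metal stayed while H3 went to the unhindered C2; this crowding pushed the metal against the ring methyl and the neighbouring ring carbon bearing the isopropenyl group. For the finish it pictured an unsaturated alkyl, perhaps with a weak agostic contact from the new methyl group, and it let the crowding and the lost coordination outweigh the usual gain, which made the step slightly uphill. It placed the saddle point early to central, with the metal-hydrogen bond stretched only a little and the forming bond still long.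

The calculation comes next. One arrangement of the ligands was computed. At the outset Rh3-H3 is 1.56 Å, at the top 1.63 Å, and on Rh3-H3 at the saddle point the forecaster named 1.62 Å, which is 0.01 Å too short. C2-H3 is 1.57 Å at the top and 1.09 Å at the finish; for C2-H3 in the transition structure the forecast stood at 1.70 Å, 0.13 Å too long. Rh3-C2 is 2.29 Å at the top, and at the top Rh3-C4 measures 2.19 Å. C4-C2 measures 1.42 Å at the top, against 1.39 Å at the outset and 1.54 Å at the finish. The angle Rh3-H3-C2 measures 91° at the top, and at the top the angle C4-Rh3-H3 comes to 77°.

OrbMol v2 imitates ωB97M-V/def2-TZVPD; a small network taught at this level on like steps corrected the electronic energies. The electronic energies contain no zero-point energy, while a hydrogen moves in this step. The scale is gas-phase electronic energy, from the starting minimum. The calculation shows a 14.2 kcal/mol barrier. One starting conformer lies behind the barrier. On the barrier the forecaster gave 14.0 kcal/mol, which is 0.2 kcal/mol too low. Counted from the start, the final form is 1.9 kcal/mol lower, which leaves a barrier of 16.1 kcal/mol for the way back. On end minus start the forecaster offered 2.0 kcal/mol, which is 3.9 kcal/mol too high. The remaining steps of the cycle were not calculated.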